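What becomes of these two molecules when they meet, and how high is the barrier they have to pass?

Look at the groups on the reacting atoms in the step as drawn: `[CH:3]#[N+:7][NH-:8].CC(C)(C)[CH:1]=[CH2:5]>>CC(C)(C)[C@H:1]1[CH:3]=[N:7][NH:8][CH2:5]1`. The step drawn here, read from left to right, is a 1,3-dipolar cycloaddition of a nitrile imine to an alkene.

Take `[CH:3]#[N+:7][NH-:8]` first. It is a chain of three heavy atoms, C3, N7 and N8, and its two ends carry nothing but hydrogen: one on C3 and one on N8. C3 is tied to N7 by a triple bond. N7 bears a formal positive charge and N8 a formal negative one, and the molecule as a whole is neutral.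

The other molecule, `[CH2:5]=[CH:1]C(C)(C)C`, is a terminal alkene whose double bond joins C1 and C5. C1 bears one hydrogen and a tert-butyl group, whose quaternary carbon stands right next to the reacting atom. C5 is a methylene end with two hydrogens. Of the four atoms that are about to bond, C1 is the one that carries a group other than hydrogen.

Now match the ends. C3 pairs with C1, and C3-C1 forms. N8 pairs with C5, and N8-C5 forms. In the same step, C3-N7 drops to a double bond and C1-C5 drops to a single bond. At the saddle point the reacting atoms C3, N7, N8, C5 and C1 form a ring of five atoms.

What is new in the product, `CC(C)(C)[C@H:1]1[CH:3]=[N:7][NH:8][CH2:5]1`, is a five-membered ring. C1 is now a stereocentre that bears the tert-butyl group, and the formal charges on N7 and N8 are gone.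

On geometries from B3LYP-D3(BJ)/def2-SVP throughout: electronic energies in the gas phase, with barriers from the separated molecules. At B3LYP/def2-SVP this step's barrier is 12.6 kcal/mol, at B3LYP-D3(BJ)/def2-SVP 6.0 kcal/mol: a move by -6.6 kcal/mol. The 173 steps of its class computed alike show -6.6 kcal/mol in the median for that change, eight of ten between -7.9 kcal/mol and -5.7 kcal/mol: this step lies inside that span. A next step of this class computed alike: its barrier at B3LYP/def2-SVP plus the class's median, give or take 1.3 kcal/mol, is what to expect at B3LYP-D3(BJ)/def2-SVP: it held in eight of ten or more of these steps. For this step too the sum came within the allowance: 6.0 kcal/mol, 0.0 kcal/mol from its barrier at B3LYP-D3(BJ)/def2-SVP.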